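Start with what you can read off the drawing, `C[CH2:1][OH:9].Fc1cccc([C:6](C(F)(F)F)=[O:8])c1>>C[CH:1]=[O:9].Fc1cccc([C@H:6](C(F)(F)F)[OH:8])c1`. C1 carries a methyl group, H1 and O9, and O9 carries H9. C6 is the carbonyl carbon, double-bonded to O8, and its other two neighbours are a trifluoromethyl group and a fluorinated benzene ring. As drawn, from left to right, this step is an uncatalysed transfer of two hydrogens from an alcohol to a carbonyl group.

Which bonds must change? Two bonds form, H1-C6 and H9-O8, and two break, H1-C1 and O9-H9. C1-O9 rises to a double bond and C6-O8 drops to a single bond.

What would you expect from these structures alone? The forecaster reasoned that the two hydrogen shifts would be coupled in one cyclic arrangement. It argued that free ionic fragments would find nothing to stabilise them, and it expected one stage. The forecaster thought that the trifluoromethyl group should make C6 a good hydride acceptor and the reaction downhill. The forecaster judged that a downhill step with a hydride crossing between two carbons should have a central transition state. It expected O9-H9 to change before H9-O8 since O9 should grow more acidic as H1 left C1. The forecaster reasoned that the hydride would have to bridge the gap between the carbons while the other bonds reorganised, and that the activated carbonyl should lower that cost.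

You need two conventions before you walk the path. Energies are given in electronic energy at B3LYP-D3(BJ)/def2-SVP in the gas phase and a barrier is counted from the complex of the two partners, unless something else is named. By bond order is meant the Wiberg bond order in the IAO basis, by charge the IAO charge.

Keep your eye on H1 and H9: once 2% of the stretch of the path in which the bonds change lies behind, the electronic energy at B3LYP-D3(BJ)/def2-SVP in the gas phase has come to 10.9 kcal/mol above the complex of the two partners; H1-C6 measures 1.90 Å (bond order 0.06), H9-O8 measures 1.71 Å (0.09), H1-C1 measures 1.11 Å (0.88), O9-H9 measures 0.98 Å (0.78).

Where does the transition state lie? The transition state comes at 50% of the stretch of the path in which the bonds change. On the position, the blind forecast that the transition state would be central holds: judged by how far the bond changes have come at the transition state, 49% on average (under 40% early, over 60% late), the transition state is central; the per cent of the stretch says where it lies on the way, which is another measure.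

Do the bonds change together or one after the other? The blind forecast that the path would run in one stage holds: along the path the bonds change in one stage.

What of O9-H9 and H9-O8? The forecast that O9-H9 would change before H9-O8 along the path stays open: the calculation does not settle it. At the transition state, H9-O8 and O9-H9 are about equally far along. Now turn to the other hydrogen, H1: H1-C1 and H1-C6 are about equally far along at the transition state.

How high is the climb? The calculation arrives at a barrier that comes to 32.5 kcal/mol above the complex of the two partners, in electronic energy at ωB97M-V/def2-TZVP//B3LYP-D3(BJ)/def2-SVP in the gas phase. Beside it stands a barrier that comes to 28.0 kcal/mol above the complex of the two partners, in electronic energy at B3LYP-D3(BJ)/def2-SVP in the gas phase. The blind forecast of 32.0 kcal/mol for the barrier in electronic energy above the complex of the two partners at B3LYP-D3(BJ)/def2-SVP in the gas phase proved 4.0 kcal/mol too high.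

Come back to H1 and H9 for one more look: once 96% of the stretch of the path in which the bonds change lies behind, the electronic energy at B3LYP-D3(BJ)/def2-SVP in the gas phase has come to 10.8 kcal/mol above the complex of the two partners; H1-C6 measures 1.10 Å (bond order 0.84), H9-O8 measures 0.98 Å (0.75), H1-C1 measures 1.78 Å (0.07), O9-H9 measures 1.64 Å (0.11). The path goes on beyond the point at 96% of that stretch: the energy there is still 14.0 kcal/mol above the minimum at the product end of the path. The calculation gives a -3.2 kcal/mol reaction energy between the minima at the two ends of the path, in electronic energy at B3LYP-D3(BJ)/def2-SVP in the gas phase.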